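Two bonds have to be made in `[CH:7]#[N+:5][CH2-:2].CCOC(=O)[C:1]#[CH:8]>>CCOC(=O)[C:1]1=[CH:8][CH2:2][N:5]=[CH:7]1`: C7-C1 and C2-C8. No atom leaves either partner, and no bond has to break outright, while C1-C8 and N5-C7 are each drawn triple on the left and double on the right. On the left, N5 carries the formal positive charge and C2, a methylene end, the formal negative one. In the other partner the ester group stands on C1 and a hydrogen on C8. The product is a five-membered ring of C1, C8, C2, N5 and C7. The step drawn here, read from left to right, is a 1,3-dipolar cycloaddition of a nitrile ylide to an alkyne.

What has to be known about this step? The saddle point and the minima on both sides were optimised at B3LYP-D3(BJ)/def2-SVP, and every other level here is a single point on those geometries. How high is the barrier at the geometry's own level, what does a second starting point do to the number, and what do the single points give for this same saddle point?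

For the energies, the level is B3LYP-D3(BJ)/def2-SVP in the gas phase, the energies are given in electronic energy and a barrier is counted from the separated molecules, unless something else is named. The step has a barrier of 1.7 kcal/mol at B3LYP-D3(BJ)/def2-SVP in the gas phase, in electronic energy, above the separated molecules. The second starting point brings a barrier of 6.2 kcal/mol at B3LYP-D3(BJ)/def2-SVP in the gas phase, in electronic energy, above the complex of the two partners. Counted from the complex of the two partners the barrier in electronic energy at B3LYP-D3(BJ)/def2-SVP in the gas phase is 4.5 kcal/mol higher than counted from the separated molecules. Keep basis-set superposition in mind: with a double-zeta basis, partners that sit close use each other's basis functions, so the complex and the saddle point both come out a few kcal/mol too low relative to the separated molecules. That settles the geometry's own level, and the single points remain.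

Change the basis set alone: what is the barrier then? This single point gives a barrier of 2.8 kcal/mol at B3LYP-D3(BJ)/def2-TZVP//B3LYP-D3(BJ)/def2-SVP in the gas phase, in electronic energy, above the separated molecules. The next level differs from the geometry's own in both its method and its basis set, and the same question applies. Here the step has a barrier of 5.2 kcal/mol at B3LYP/6-31G(d)//B3LYP-D3(BJ)/def2-SVP in the gas phase, in electronic energy, above the separated molecules.

What of the two ends of the step, the separated partners and the ring? The geometry's own level gives a -98.9 kcal/mol reaction energy at B3LYP-D3(BJ)/def2-SVP in the gas phase, in electronic energy, between the separate, relaxed molecules of the two sides. The single point with the changed basis set gives a -93.3 kcal/mol reaction energy at B3LYP-D3(BJ)/def2-TZVP//B3LYP-D3(BJ)/def2-SVP in the gas phase, in electronic energy, between the separate, relaxed molecules of the two sides, and the remaining single point gives a -97.4 kcal/mol reaction energy at B3LYP/6-31G(d)//B3LYP-D3(BJ)/def2-SVP in the gas phase, in electronic energy, between the separate, relaxed molecules of the two sides.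

How far, then, does each barrier stand from the one at the geometry's own level? With B3LYP-D3(BJ)/def2-SVP as the reference, B3LYP-D3(BJ)/def2-TZVP//B3LYP-D3(BJ)/def2-SVP gives a barrier, counted from the separated molecules, that is 1.1 kcal/mol higher, in electronic energy in the gas phase. For the remaining single point, with B3LYP-D3(BJ)/def2-SVP as the reference, B3LYP/6-31G(d)//B3LYP-D3(BJ)/def2-SVP gives a barrier, counted from the separated molecules, that is 3.5 kcal/mol higher, in electronic energy in the gas phase. Outside that comparison, ωB97M-V/def2-TZVP, which benchmarks usually find more accurate, gives this step a reaction energy of -101.8 kcal/mol on the same geometries.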